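`CCOC(=O)[C:7]1=[CH:4][C@H:8]2[C:2](=O)[O:5][C@@H:6]1[C:11](C(F)(F)F)=[CH:9]2`

The reactant carries an ethyl ester group on C7 and a trifluoromethyl group on C11, and both of these carbons are bonded to C6, which also bears one hydrogen and the ring oxygen O5. The reaction as drawn is `CCOC(=O)[C:7]1=[CH:4][C@H:8]2[C:2](=O)[O:5][C@@H:6]1[C:11](C(F)(F)F)=[CH:9]2>>O=[C:2]=[O:5].CCOC(=O)[c:7]1[cH:6][c:11](C(F)(F)F)[cH:9][cH:8][cH:4]1`. As drawn, from left to right, this step is a retro-Diels-Alder loss of carbon dioxide from the bicyclic adduct of a 2-pyrone and an alkyne. The reactant has two bridgehead carbons, C6 and C8, each bearing one hydrogen. Three two-atom bridges join them: C4 and C7, linked by a double bond; C9 and C11, linked by a double bond; and a lactone bridge made of the carbonyl carbon C2 and the ring oxygen O5. C4 and C9, the carbons next to C8, each carry one hydrogen. The product side holds two molecules. One is carbon dioxide, `O=[C:2]=[O:5]`, built from C2, O5 and the carbonyl oxygen of C2. The other is `CCOC(=O)[c:7]1[cH:4][cH:8][cH:9][c:11](C(F)(F)F)[cH:6]1`, an ethyl benzoate in which C6 stands between the ester-bearing C7 and the trifluoromethyl-bearing C11. Two bonds break, C8-C2 and C6-O5, and no new bond forms between atoms that are unbonded in the reactant. C2-O5 rises to a double bond. The six-membered carbon ring, drawn with two double bonds in the reactant, is a benzene ring in the product: C8-C9, C8-C4, C11-C6 and C6-C7 gain double-bond character, and C4-C7 and C9-C11 end as bonds of that benzene ring. A single level serves throughout, B3LYP-D3(BJ)/def2-SVP in the gas phase, for geometries and harmonic frequencies too; throughout this class one molecule becomes two; for both reaction energies the reactant side's energy is taken off the product side's: a difference between the separate, relaxed molecules of the two sides; 298.15 K, every species an ideal gas at 1 atm. The correction of this step is -14.1 kcal/mol: its reaction energy is -48.1 kcal/mol in electronic energy and -62.2 kcal/mol in free energy. By itself the entropy term is -12.9 kcal/mol: each of the two products has translation and rotation of its own, where the one reactant had a single share; beside the entropy term stands -1.2 kcal/mol of zero-point energy and thermal enthalpy. Taking every class together, over 8,144 computed steps in which one molecule becomes two, none larger than 24 non-hydrogen atoms, the correction has a median of -15.1 kcal/mol, and four in five lie between -17.1 kcal/mol and -13.3 kcal/mol; for a step whose class is not counted, that gives: electronic reaction energy less 15.1 kcal/mol, margin 2.0 kcal/mol. The margin is too narrow for some kinds of splitting, though, which take off about 18 kcal/mol. For the 367 steps counted in this class alone the correction has a median of -13.5 kcal/mol and spans -14.4 kcal/mol to -12.9 kcal/mol in four cases of five; the step told here stands inside that range. To estimate the reaction energy in free energy of a further step of this class, take 13.5 kcal/mol off its electronic reaction energy and allow 0.9 kcal/mol, as far as that range reaches from the median; such a margin covers the correction alone and says nothing of how accurate either reaction energy is. For this step the count of molecules alone leads to -63.2 kcal/mol, the calculation to -62.2 kcal/mol: a gap of 1.0 kcal/mol, inside the count's margin of 2.0 kcal/mol. By the class's median, -48.1 kcal/mol less 13.5 kcal/mol, the estimate for this step is -61.6 kcal/mol: a gap of 0.6 kcal/mol to the computed -62.2 kcal/mol, inside the class's margin of 0.9 kcal/mol; of the two the class's rule lands nearer.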